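Reading the pair off the drawing before touching any numbers. The cyclopentyl member is `C[C:6](C)(/[CH:2]=[CH:5]/C1CCCC1)[S:4][C:7]#[N:9]>>C[C:6](C)=[CH:2][C@H:5](C1CCCC1)[N:9]=[C:7]=[S:4]`. The pentafluorophenyl member starts from `C[C:6](C)(/[CH:2]=[CH:5]/c1c(F)c(F)c(F)c(F)c1F)[S:4][C:7]#[N:9]`. Both have two methyl groups on C6, which also carries S4, and S4 carries the cyano carbon C7 with N9 at its end. C6 is joined through C2 to C5, and the alkene lies between C2 and C5. The group that varies sits on C5, directly on an atom that gains a bond: N9-C5 forms and S4-C6 breaks. C2-C5 drops to a single bond, C6-C2 and S4-C7 rise to double bonds, and C7-N9 drops from a triple to a double bond. The reacting atoms form a ring of six atoms at the transition state in both members.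

The forecaster reasoned that the pentafluorophenyl ring would be conjugated with the alkene in the reactant and would lose that conjugation on the way to the product. It reasoned that the cyclopentyl member would have nothing of the kind to give up. The forecaster pictured a polarized transition state with partial positive charge reaching C5. A ring with five fluorines should make that charge costly, while a mildly electron-releasing cyclopentyl group should sit comfortably with it. The forecaster concluded that both effects would raise the barrier of the pentafluorophenyl member and guessed a size for the gap.

What follows is electronic energy at ωB97M-V/def2-TZVP on geometries from B3LYP-D3(BJ)/def2-SVP in the gas phase, with each barrier counted from the reactant at its lowest located minimum, wherever nothing else is named. The blind forecast that the cyclopentyl member would have the lower barrier holds: the barrier in electronic energy above the reactant at its lowest located minimum at ωB97M-V/def2-TZVP//B3LYP-D3(BJ)/def2-SVP in the gas phase for the cyclopentyl member, 22.0 kcal/mol, is lower than that for the pentafluorophenyl member, 24.1 kcal/mol. As for the size of the gap, the blind forecast of 3.0 kcal/mol for the gap by which the cyclopentyl member would lie below the other, both barriers taken in electronic energy above the reactant at its lowest located minimum at ωB97M-V/def2-TZVP//B3LYP-D3(BJ)/def2-SVP in the gas phase, came out 0.9 kcal/mol too large, which counts as a hit. From member to member, the barrier in electronic energy above the reactant at its lowest located minimum at ωB97M-V/def2-TZVP//B3LYP-D3(BJ)/def2-SVP in the gas phase of the cyclopentyl member lies 2.1 kcal/mol below that of the pentafluorophenyl member.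

Now the transition states. Bond orders are Wiberg bond orders in the IAO basis and charges are IAO charges, at B3LYP-D3(BJ)/def2-SVP. The group stands on C5. The bond to ask about now is N9-C5. Side by side, N9-C5 at the transition state of the cyclopentyl member, 2.26 Å, is longer than that bond at the transition state of the pentafluorophenyl member, 2.16 Å. At the other end of the chain the breaking bond is S4-C6. S4-C6 at the transition state of the pentafluorophenyl member, 2.97 Å, is longer than that bond at the transition state of the cyclopentyl member, 2.79 Å. Within each member, at the transition state of the cyclopentyl member, S4-C6 is further along than N9-C5, and S4-C6 is further along than N9-C5 at the transition state of the pentafluorophenyl member. The transition state is central in both members. On C5 itself, the charge on C5 at the transition state of the cyclopentyl member, 0.03 e, is more positive than that at the transition state of the pentafluorophenyl member, 0.00 e. The two members are about the same in the charge on N9, the charge on S4 and the charge on C6, all at the transition state. Where the step ends, the reaction energy in electronic energy between the reactant and the product, each at its lowest located minimum at ωB97M-V/def2-TZVP//B3LYP-D3(BJ)/def2-SVP in the gas phase for the pentafluorophenyl member, -0.8 kcal/mol, is higher than that for the cyclopentyl member, -5.0 kcal/mol. For the level used for the geometries, the barrier in electronic energy above the reactant at its lowest located minimum at B3LYP-D3(BJ)/def2-SVP in the gas phase for the pentafluorophenyl member, 14.9 kcal/mol, is higher than that for the cyclopentyl member, 13.3 kcal/mol.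

Does the S4-C6 distance at the transition state go along with the barrier in this pair?

In this pair the lower barrier in electronic energy above the reactant at its lowest located minimum at ωB97M-V/def2-TZVP//B3LYP-D3(BJ)/def2-SVP in the gas phase goes with the shorter S4-C6 distance at the transition state.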